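On seeing the ring, the forecaster thought of a charge-separated species waiting to relax. The drawn reactant `[H]/N=[C:2]1/[CH:7]=[CH:6][C-:3]=[NH+:9]1` is a five-membered ring with a positive formal charge on N9 and a negative one on C3, and C2 carries an imine nitrogen outside the ring. The drawn product `N=[C:2]=[CH:7][CH:6]=[C:3]=[NH:9]` is an open chain without formal charges. One ring bond, N9-C2, breaks.

The forecaster reasoned that the opening would remove the charge separation and would release energy. It reasoned that a bond between a cationic nitrogen and a carbon should be weak, and that the neighbouring carbanion would push electron density toward it. The barrier was expected to be small for that reason. The forecaster thought that the saddle point would come with the ring still recognisable and the bond stretched only part of the way. Its committed guess on the position of the transition state was central.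

What has to be known before any of this can be weighed? To begin with, what kind of stationary point the calculation found and how the path through it looks. The optimised saddle point has a single imaginary frequency of 492i cm-1, and the path runs in one stage. The reacting atoms form a ring of five atoms there.

How long is the breaking bond, at the start and at the top? The path begins with N9-C2 at 1.44 Å at the reactant end of the path. At the saddle point the geometry has N9-C2 at 2.12 Å at the transition state. On that distance, the forecast of 1.98 Å for N9-C2 is 0.14 Å shorter than the calculated value and counts as a hit.

A length alone does not tell how much bonding is left. For that a convention is needed: by bond order is meant the Wiberg bond order in the IAO basis, by charge the IAO charge, at B3LYP-D3(BJ)/def2-SVP. The calculation assigns a bond order of 0.33 for N9-C2 at the transition state. What of the other ring bonds? Along the carbon chain the saddle point shows a bond order of 1.43 for C6-C3, a bond order of 1.41 for C6-C7 and a bond order of 1.38 for C7-C2. At the nitrogen end there is a bond order of 1.89 for N9-C3.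

Where does the charge sit while the bond opens? The two atoms of the breaking bond are the ones to ask about. The nitrogen carries a charge of -0.23 e on N9 at the reactant end of the path and a charge of -0.33 e on N9 at the transition state. For the carbon the analysis returns a charge of 0.24 e on C2 at the reactant end of the path and a charge of 0.18 e on C2 at the transition state.

How far along is the transition state, then? Counted by bond order, N9-C2 has covered 68% of the way to its product bond order. The blind forecast that the transition state would be central does not hold: the transition state is late.

Only now do the energies come in, and they need their frame: energies are given in electronic energy at ωB97M-V/def2-TZVP//B3LYP-D3(BJ)/def2-SVP in the gas phase, unless something else is named, and a barrier is counted from the minimum at the reactant end of the path. What does the opening yield from one end of the path to the other? The two minima are separated by a -0.5 kcal/mol reaction energy in electronic energy between the minima at the two ends of the path at ωB97M-V/def2-TZVP//B3LYP-D3(BJ)/def2-SVP in the gas phase. How high is the climb, and how much does the answer depend on the functional? Two further single-point choices can be set beside the main one. The geometry level itself has a barrier in electronic energy above the minimum at the reactant end of the path at B3LYP-D3(BJ)/def2-SVP in the gas phase that comes to 27.6 kcal/mol. A second functional returns a barrier in electronic energy above the minimum at the reactant end of the path at M06-2X/def2-TZVP//B3LYP-D3(BJ)/def2-SVP in the gas phase that comes to 33.0 kcal/mol. The reference level of this text yields a barrier in electronic energy above the minimum at the reactant end of the path at ωB97M-V/def2-TZVP//B3LYP-D3(BJ)/def2-SVP in the gas phase that comes to 34.4 kcal/mol. Against that number, the blind forecast of 14.0 kcal/mol for the barrier in electronic energy above the minimum at the reactant end of the path at ωB97M-V/def2-TZVP//B3LYP-D3(BJ)/def2-SVP in the gas phase lies 20.4 kcal/mol under the calculated value.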